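Here is the problem for today: `C/[C:1](=[N:8]\O)[CH2:9][CH:3]=O>>C[C:1]([N:8](O)[CH:3]=O)=[CH2:9]`. Unless something else is named, an energy here is an electronic energy at B3LYP-D3/TZVP in the gas phase, and a barrier is counted from the reactant as the data set optimised it on its own. The energies are the RGD1 data set's own, at B3LYP-D3/TZVP; the set assigned the saddle point to this reaction with a trained classifier and reports no path followed from it at a DFT level; bond orders and charges are ours, at B3LYP-D3(BJ)/def2-SVP on the data set's geometries. How high is the barrier of this step, and is its transition state early, central or late?

Begin with what you can read off the drawn structures. In the reactant, C1 carries a methyl group, holds a double bond to N8 and a single bond to the methylene carbon C9. N8 bears a hydroxyl group. C9 in turn holds the aldehyde carbon C3. Now look at the product. There the formyl group sits on nitrogen. C3-N8 forms, and C9-C3 breaks. C9-C1 rises to a double bond. C1-N8 drops to a single bond. No hydrogen changes its place, so you are looking at a shift of the formyl group from carbon to nitrogen.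

Which atoms take part? Count them: C3, N8, C1 and C9, a ring of four atoms at the transition state. That leaves you with three open questions: what does this ring look like at the saddle point, how far has each bond come, and what does it cost?

You need a yardstick for the bonds: charges are IAO charges and bond orders are Wiberg bond orders in the IAO basis, at B3LYP-D3(BJ)/def2-SVP on the data set's geometries. Where does the formyl carbon sit between its two partners? The calculation gives C3-N8 at 1.53 Å and C9-C3 at 1.95 Å at the transition state. How strongly is it held on each side? The calculation finds a bond order of 0.79 for C3-N8 and a bond order of 0.53 for C9-C3. And the two bonds of the backbone? They show a bond order of 1.19 for C9-C1 and a bond order of 1.55 for C1-N8.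

How far has each of the two main bonds come? On that count C3-N8 has made 67% of its change in bond order, and C9-C3 has made 48% of its change in bond order. Which of the two is further along? C3-N8 is further along than C9-C3 at the transition state. For the position of the saddle point you take both: the two forming and breaking bonds have made 58% of their change in bond order on average at the transition state, and the transition state is central.

Now the energies. What does the four-membered ring cost? The calculation gives a barrier of 46.8 kcal/mol in electronic energy at B3LYP-D3/TZVP in the gas phase (above the reactant as the data set optimised it on its own). How do the two sides stand to each other? The calculation gives a reaction energy of 0.4 kcal/mol in electronic energy at B3LYP-D3/TZVP in the gas phase (between the molecules of the two sides, each as the data set optimised it on its own). And the way back? For that direction it gives a reverse barrier of 46.4 kcal/mol in electronic energy at B3LYP-D3/TZVP in the gas phase (above the product as the data set optimised it on its own).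

Answer: a barrier of 46.8 kcal/mol in electronic energy at B3LYP-D3/TZVP in the gas phase (above the reactant as the data set optimised it on its own); a central transition state.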